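`[CH:8]#[N+:2][NH-:7].COC[C:6](C(=O)OC)=[CH2:9]`

Let us start with the ring of five atoms in which the bonds change: C8, N2 and N7 from `[CH:8]#[N+:2][NH-:7]`, C6 and C9 from `COC[C:6](C(=O)OC)=[CH2:9]`. Two new bonds close this ring. C8-C6 forms at the alkene carbon that carries the ester group and the methoxymethyl group, and N7-C9 forms at the methylene end. The drawn C8-N2 triple bond becomes a double bond, and C6-C9 drops to a single bond. What comes out is `COC[C@]1(C(=O)OC)C=NNC1`.

How high is the saddle point of this step, and how does the answer depend on what we mean by height? We need a convention on the board: barriers are counted from the separated molecules; unless something else is named they are given in electronic energy, in the gas phase, at ωB97M-V/def2-TZVP//B3LYP-D3(BJ)/def2-SVP. For the bare climb we write a 5.3 kcal/mol barrier in electronic energy above the separated molecules at ωB97M-V/def2-TZVP//B3LYP-D3(BJ)/def2-SVP in the gas phase.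

Now we walk through the kinds of energy. With the vibrational ground state included we have a 7.0 kcal/mol barrier in electronic energy with zero-point energy above the separated molecules at ωB97M-V/def2-TZVP//B3LYP-D3(BJ)/def2-SVP in the gas phase. The enthalpy of activation is the difference in heat content between the saddle point and the starting molecules, thermal terms included. On the board it stands as a 6.3 kcal/mol barrier in enthalpy above the separated molecules at ωB97M-V/def2-TZVP//B3LYP-D3(BJ)/def2-SVP in the gas phase. What does the free energy do? Here going from electronic energy to free energy (harmonic, 1 atm) at B3LYP-D3(BJ)/def2-SVP in the gas phase raises the barrier, counted from the separated molecules, by 13.7 kcal/mol. The calculation arrives at a 19.0 kcal/mol barrier in free energy (harmonic, 1 atm) above the separated molecules at ωB97M-V/def2-TZVP//B3LYP-D3(BJ)/def2-SVP in the gas phase. Treating the soft vibrations differently, we get a 19.4 kcal/mol barrier in free energy (low modes after Grimme, 1 atm) above the separated molecules at ωB97M-V/def2-TZVP//B3LYP-D3(BJ)/def2-SVP in the gas phase. Changing the standard state, we write a 17.1 kcal/mol barrier in free energy (harmonic, 1 M) above the separated molecules at ωB97M-V/def2-TZVP//B3LYP-D3(BJ)/def2-SVP in the gas phase, and with both changes a 17.5 kcal/mol barrier in free energy (low modes after Grimme, 1 M) above the separated molecules at ωB97M-V/def2-TZVP//B3LYP-D3(BJ)/def2-SVP in the gas phase.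

Next we hold the geometries and change the level of theory. What does each one say about the same saddle point? Side by side, keeping the structures of the saddle point and of the minima on both sides as B3LYP-D3(BJ)/def2-SVP gave them, the barrier in electronic energy above the separated molecules in the gas phase is 2.2 kcal/mol at B3LYP-D3(BJ)/def2-SVP, 8.7 kcal/mol at B3LYP/6-31G(d), 4.1 kcal/mol at M06-2X/6-311+G(d,p) and 5.3 kcal/mol at ωB97M-V/def2-TZVP. Against the level of the geometry itself, going from B3LYP-D3(BJ)/def2-SVP to B3LYP/6-31G(d)//B3LYP-D3(BJ)/def2-SVP, in electronic energy in the gas phase, raises the barrier, counted from the separated molecules, by 6.5 kcal/mol. Likewise, going from B3LYP-D3(BJ)/def2-SVP to M06-2X/6-311+G(d,p)//B3LYP-D3(BJ)/def2-SVP, in electronic energy in the gas phase, raises the barrier, counted from the separated molecules, by 1.9 kcal/mol.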